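How far can the median of a class stand in for one of its members? I want to test that on one case, so I start with the drawings.

The reactant is `C=[C:8](/[CH:2]=[N:1]/N)[NH2:9]`. I read it atom by atom. C8 carries the amino nitrogen N9 and a terminal methylene group. C8 is joined to C2. C2 is doubly bonded to N1, and N1 carries a further amino group. The product is `C=[C:8]=[CH:2][N:1](N)[NH2:9]`. Now N9 sits on N1. So N9-N1 forms and C8-N9 breaks. The amino group has moved from carbon to nitrogen, two positions along the chain. In the drawings C8-C2 rises to a double bond. C2-N1 drops to a single bond. The reacting atoms are N1, C2, C8 and N9, and at the transition state they form a ring of four atoms. I commit to that reading and move on.

Which class does this belong to?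

The members of the class share this much: N9-N1 forms, C8-N9 breaks, and C8-C2 and C2-N1 change their bond order, from one reactant molecule, in the RGD1 data set, computed anew at B3LYP-D3(BJ)/def2-SVP. Nothing else is shared by rule. The numbers of the class are counted over 43 of the reactions of this class from the RGD1 data set that we have computed anew, each with a path of our own that joins its two ends.

Before I lean on the card, I ask how close it comes over its own reactions. For the energies, what follows is electronic energy at ωB97M-V/def2-TZVP on geometries from B3LYP-D3(BJ)/def2-SVP in the gas phase wherever nothing else is named, with each barrier counted from the minimum at the reactant end of the path. The test of the card yields a mean absolute error of 9.7 kcal/mol for the card's own estimate of the barrier in electronic energy (the median of the other members), each member left out in turn. I keep that number in view.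

Now the anchor. The card has a median barrier of the class of 86.4 kcal/mol in electronic energy above the minimum at the reactant end of the path. How wide is the spread around it? At one end stands a 10th-percentile barrier of the class of 71.1 kcal/mol. At the other end stands a 90th-percentile barrier of the class of 97.6 kcal/mol.

What does the card say for my case? Here the class card's estimate of 86.3 kcal/mol for the barrier in electronic energy above the minimum at the reactant end of the path at ωB97M-V/def2-TZVP//B3LYP-D3(BJ)/def2-SVP in the gas phase, made without this reaction, came out 11.5 kcal/mol too low.

Next, the case itself. For this reaction the calculation finds a barrier of 97.8 kcal/mol in electronic energy above the minimum at the reactant end of the path at ωB97M-V/def2-TZVP//B3LYP-D3(BJ)/def2-SVP in the gas phase. Where does the path end? It ends with a reaction energy of 50.4 kcal/mol in electronic energy between the minima at the two ends of the path at ωB97M-V/def2-TZVP//B3LYP-D3(BJ)/def2-SVP in the gas phase. On the place of the saddle point along the path, this is a late transition state.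

Now the lengths, the breaking bond to begin with. The card holds a median C8-N9 length of 1.57 Å at the transition states of the class and a 10th-percentile C8-N9 length of 1.55 Å. For my reaction, the class card's estimate of 1.57 Å for C8-N9 at the transition state, made without this reaction, came out 0.12 Å too short. The optimised saddle point has C8-N9 at 1.69 Å at the transition state.

Then the forming bond. The card holds a 90th-percentile N9-N1 length of 1.94 Å at the transition states of the class. For my reaction, the class card's estimate of 1.81 Å for N9-N1 at the transition state, made without this reaction, came out 0.27 Å too long. The saddle point itself has N9-N1 at 1.54 Å at the transition state.

One question is left. Which of the two bonds has come further at the saddle point? A word on the measure: the bond orders are of Wiberg's kind, in the IAO basis, at B3LYP-D3(BJ)/def2-SVP. By that measure, N9-N1 is further along than C8-N9 at the transition state.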